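Seeing a four-membered ring that has to fall apart into two pieces, the forecaster thought at once of two ring bonds that would not break evenly. The starting material is `CO[CH:7]1[N:2](C)[C:3](=O)[CH2:6]1`, a small ring lactam with a methoxy group on C7 and a methyl group on N2. The products are `C[N:2]=[C:3]=O` and `CO[CH:7]=[CH2:6]`. Reading the drawings, C6-C3 breaks and C7-N2 breaks. In the same step C7-C6 rises to a double bond and N2-C3 rises to a double bond. The four reacting atoms are the four ring atoms themselves.

The forecaster reasoned that the methoxy group on C7 would decide which bond gives way more readily. It reasoned that stretching C7-N2 would leave C7 short of electrons, and that the neighbouring oxygen lone pair could make up for this. The forecaster pictured the nitrogen keeping its electrons and sharing them with the carbonyl oxygen. Stretching C6-C3 would, in the forecaster's view, put charge on a methylene carbon with no helpful neighbour. The forecaster therefore expected C7-N2 to be stretched a long way at the transition state and expected C6-C3 to be stretched only moderately and still partly bonded.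

On the barrier, the forecaster argued that two single bonds would have to be paid for while the new double bonds were only partly gained. It reasoned that the methoxy group should bring the cost down through its support of the positive character at C7. The forecaster judged the transition state to be central, since one bond would be almost gone and the other only loosened.

Now to the ring itself in the calculation. The starting geometry has C6-C3 measuring 1.54 Å at the reactant end of the path and C7-N2 measuring 1.46 Å. At the saddle point the calculation gives C6-C3 at 1.72 Å and C7-N2 at 2.55 Å at the transition state. To see what these distances mean for the bonding, a convention is needed: charges are IAO charges and bond orders are Wiberg bond orders in the IAO basis, at B3LYP-D3(BJ)/def2-SVP. The calculation finds that the bond order of C6-C3 at the transition state, 0.65, is larger than that of C7-N2, 0.10. Counted as progress, C7-N2 has covered 90% of the way to its product bond order at the transition state, while C6-C3 has covered 31% of the way to its product bond order. For the other two ring bonds the calculation gives C7-C6 with a bond order of 1.24 and N2-C3 with a bond order of 1.52. As for the course of the path, along the path the bonds change in one stage, and along the path C7-N2 changes before C6-C3.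

The charges tell where the electrons of the opening ring go. On nitrogen the calculation gives a charge of -0.21 e on N2 at the reactant end of the path and then a charge of -0.48 e on N2 at the transition state. The methoxy-bearing carbon carries a charge of 0.19 e on C7 at the reactant end of the path and then a charge of 0.24 e on C7 at the transition state.

What does all this cost? For the energies, the level is ωB97M-V/def2-TZVP//B3LYP-D3(BJ)/def2-SVP in the gas phase and the energies are given in electronic energy, unless something else is named; a barrier is counted from the minimum at the reactant end of the path. The calculation gives a 46.5 kcal/mol barrier in electronic energy above the minimum at the reactant end of the path at ωB97M-V/def2-TZVP//B3LYP-D3(BJ)/def2-SVP in the gas phase. A check with other functionals is at hand: the same saddle point gives a barrier in electronic energy above the minimum at the reactant end of the path in the gas phase of 43.2 kcal/mol at B3LYP-D3(BJ)/def2-SVP, 45.9 kcal/mol at M06-2X/def2-TZVP and 46.5 kcal/mol at ωB97M-V/def2-TZVP. The fragmentation as a whole comes with a reaction energy of 14.8 kcal/mol in electronic energy between the minima at the two ends of the path at ωB97M-V/def2-TZVP//B3LYP-D3(BJ)/def2-SVP in the gas phase.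

That leaves the verdicts, item by item. On the height of the climb: the blind forecast of 38.0 kcal/mol for the barrier in electronic energy above the minimum at the reactant end of the path at ωB97M-V/def2-TZVP//B3LYP-D3(BJ)/def2-SVP in the gas phase came out 8.5 kcal/mol too low. On the bond next to the carbonyl group: the blind forecast of 1.95 Å for C6-C3 at the transition state came out 0.23 Å too long. On the bond from nitrogen to the methoxy-bearing carbon: the forecast of 2.35 Å for C7-N2 came out 0.20 Å too short. On the place of the saddle point along the path: the blind forecast that the transition state would be central does not hold: the saddle point is late.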